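`OC[C:9](=[O:8])[CH:3](O)[O:4]O`

C9-O4 and C3-O8 have to be made and C3-O4 has to be broken in this reaction: `OC[C:9](=[O:8])[CH:3](O)[O:4]O>>OC[C:9]1([O:4]O)[O:8][CH:3]1O`. What changes in this step is this: two carbon-oxygen bonds form, a carbon-oxygen bond breaks and a carbon-oxygen double bond becomes a single bond; the class of this step holds steps that start from one molecule, taken from two public data sets and computed anew, that share one pattern of such changes with it. The class takes in which changing bonds share an atom and leaves out all else in a structure; in size the members go up to 10 non-hydrogen atoms. The reactant is a neutral open chain of three carbons. C9 is the carbonyl carbon, double-bonded to O8, and it carries a hydroxymethyl group on one side and C3 on the other. C3 bears one hydrogen, a hydroxyl group and a hydroperoxy group. O4 is the inner oxygen of that hydroperoxy group, the one attached to C3, and its outer oxygen carries the hydrogen. C3 thus starts with two single bonds to oxygen, while C9 has its one oxygen, O8, held by a double bond. C3-O4 breaks and C9-O4 forms, which takes the hydroperoxy group from C3 across to the neighbouring carbon C9. C9-O8 drops to a single bond, and C3-O8 forms. At the saddle point the reacting atoms form a ring of four atoms. The product holds a new three-membered ring of C9, O8 and C3, an epoxide, also neutral. On that ring C9 now bears the hydroperoxy and hydroxymethyl groups, and C3 bears the hydroxyl group and one hydrogen. Electronic energies in the gas phase, barriers from the minimum at the reactant end of the path; both levels on geometries from B3LYP-D3(BJ)/def2-SVP. The barrier of this step: 52.2 kcal/mol at B3LYP/def2-SVP; 52.0 kcal/mol at B3LYP-D3(BJ)/def2-SVP; the move, -0.2 kcal/mol. That move has a median of -0.2 kcal/mol in its class (72 steps computed alike) and runs from -0.8 kcal/mol to +0.4 kcal/mol in eight of ten: this step lies inside that span. The class's median move is small, -0.2 kcal/mol, so it is the allowance that counts; take the barrier at B3LYP/def2-SVP of a next step computed alike and add the median of its class; the barrier at B3LYP-D3(BJ)/def2-SVP should lie within 0.6 kcal/mol of that: it held in eight of ten or more of these steps. Left as it stands, this step's 52.2 kcal/mol at B3LYP/def2-SVP lies 0.2 kcal/mol from its barrier at B3LYP-D3(BJ)/def2-SVP; once the median is added the distance is 0.0 kcal/mol (the sum: 52.0 kcal/mol): within the allowance. This step is itself among the 72 steps counted.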